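Start with the drawing: `C[CH2:9][OH:8].CC(=O)N(C)[C@@H](C)[CH:2]=[O:6]>>C[CH:9]=[O:8].CC(=O)N(C)[C@@H](C)[CH2:2][OH:6]`. C9 carries a methyl group, H9 and O8, and O8 carries H8. C2 is the aldehyde carbon of the partner. Next to C2 sits a carbon bearing a methyl group and a nitrogen, and that nitrogen carries a methyl group and an acetyl group. As drawn, from left to right, this step is an uncatalysed transfer of two hydrogens from an alcohol to a carbonyl group. H9-C9 and O8-H8 break, H9-C2 and H8-O6 form, C9-O8 gains double-bond character and C2-O6 drops to a single bond.

The forecaster pictured both hydrogens moving at once within one cyclic arrangement. It reasoned that a neutral hydride shift between two carbons should be difficult. The proton passing between the oxygens should repay only a small part of that cost. The amide-bearing carbon next to C2 was thought to make that aldehyde somewhat more electrophilic. The methyl group on C9 was thought to help the new carbonyl on that side. The forecaster still expected the difficult hydride shift to outweigh these small helps. For the overall balance, the forecaster reasoned that with one aldehyde and one primary alcohol on each side the two ends should stay close. It expected the balance to tip toward the product alcohol, since the starting aldehyde should be slightly destabilised by its neighbours and that alcohol could reach back to the amide carbonyl.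

Now for the numbers. The setting, unless another is named: electronic energy, ωB97M-V/def2-TZVP//B3LYP-D3(BJ)/def2-SVP, the gas phase, with a barrier measured from the separated molecules. The calculation arrives at a barrier of 25.0 kcal/mol above the separated molecules, in electronic energy at ωB97M-V/def2-TZVP//B3LYP-D3(BJ)/def2-SVP in the gas phase. The blind forecast of 38.0 kcal/mol for the barrier in electronic energy above the separated molecules at ωB97M-V/def2-TZVP//B3LYP-D3(BJ)/def2-SVP in the gas phase lies 13.0 kcal/mol over the calculated value.

That same saddle point carries other numbers too. The next entry is a barrier of 22.8 kcal/mol above the separated molecules, in electronic energy with zero-point energy at ωB97M-V/def2-TZVP//B3LYP-D3(BJ)/def2-SVP in the gas phase. The enthalpy of activation is the heat that must be supplied at constant pressure to bring the separated molecules up to the saddle point. For this step, the calculation shows a barrier of 21.9 kcal/mol above the separated molecules, in enthalpy at ωB97M-V/def2-TZVP//B3LYP-D3(BJ)/def2-SVP in the gas phase. Moving on, the climb comes out as a barrier of 35.2 kcal/mol above the separated molecules, in free energy (harmonic, 1 atm) at ωB97M-V/def2-TZVP//B3LYP-D3(BJ)/def2-SVP in the gas phase. A change of standard state leads to a barrier of 33.3 kcal/mol above the separated molecules, in free energy (harmonic, 1 M) at ωB97M-V/def2-TZVP//B3LYP-D3(BJ)/def2-SVP in the gas phase. Treating the low modes differently brings a barrier of 35.9 kcal/mol above the separated molecules, in free energy (low modes after Grimme, 1 atm) at ωB97M-V/def2-TZVP//B3LYP-D3(BJ)/def2-SVP in the gas phase. With both changes in place, the step stands at a barrier of 34.0 kcal/mol above the separated molecules, in free energy (low modes after Grimme, 1 M) at ωB97M-V/def2-TZVP//B3LYP-D3(BJ)/def2-SVP in the gas phase.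

Next, keep the structures and swap the method. One set of structures, the saddle point and the minima on both sides as optimised at B3LYP-D3(BJ)/def2-SVP, gives a barrier in electronic energy above the separated molecules in the gas phase of 15.8 kcal/mol at B3LYP-D3(BJ)/def2-SVP, 26.0 kcal/mol at B3LYP/6-31G(d), 21.9 kcal/mol at M06-2X/6-31G(d), 23.5 kcal/mol at M06-2X/def2-TZVP and 25.0 kcal/mol at ωB97M-V/def2-TZVP. Set against the geometry's own method, from B3LYP-D3(BJ)/def2-SVP to B3LYP/6-31G(d)//B3LYP-D3(BJ)/def2-SVP the barrier, counted from the separated molecules, rises by 10.2 kcal/mol; both barriers are in electronic energy in the gas phase. The second comparison is this: from B3LYP-D3(BJ)/def2-SVP to M06-2X/6-31G(d)//B3LYP-D3(BJ)/def2-SVP the barrier, counted from the separated molecules, rises by 6.1 kcal/mol; both barriers are in electronic energy in the gas phase. Likewise, from B3LYP-D3(BJ)/def2-SVP to M06-2X/def2-TZVP//B3LYP-D3(BJ)/def2-SVP the barrier, counted from the separated molecules, rises by 7.7 kcal/mol; both barriers are in electronic energy in the gas phase.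

Two solvents come last, each with two continuum models. Going from the gas phase to a conductor-like polarizable continuum model of toluene at B3LYP-D3(BJ)/def2-SVP, in electronic energy, raises the barrier, counted from the separated molecules, by 2.7 kcal/mol, and going from the gas phase to the SMD (solvation model based on density) continuum model of toluene at B3LYP-D3(BJ)/def2-SVP, in electronic energy, raises the barrier, counted from the separated molecules, by 2.3 kcal/mol. For the other solvent, going from the gas phase to a conductor-like polarizable continuum model of acetonitrile at B3LYP-D3(BJ)/def2-SVP, in electronic energy, raises the barrier, counted from the separated molecules, by 5.2 kcal/mol, and going from the gas phase to the SMD (solvation model based on density) continuum model of acetonitrile at B3LYP-D3(BJ)/def2-SVP, in electronic energy, raises the barrier, counted from the separated molecules, by 4.6 kcal/mol.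

Where does the step lead? The path ends with a -2.5 kcal/mol reaction energy between the minima at the two ends of the path, in electronic energy at ωB97M-V/def2-TZVP//B3LYP-D3(BJ)/def2-SVP in the gas phase. The path also shows a -1.0 kcal/mol reaction energy between the minima at the two ends of the path, in electronic energy at B3LYP-D3(BJ)/def2-SVP in the gas phase. The molecules show a -3.2 kcal/mol reaction energy between the separate, relaxed molecules of the two sides, in electronic energy at ωB97M-V/def2-TZVP//B3LYP-D3(BJ)/def2-SVP in the gas phase. The blind forecast of -3.0 kcal/mol for the reaction energy in electronic energy between the separate, relaxed molecules of the two sides at ωB97M-V/def2-TZVP//B3LYP-D3(BJ)/def2-SVP in the gas phase lies 0.2 kcal/mol over the calculated value and counts as a hit.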